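`C[C:7](=[O:3])/[CH:9]=[C:4](/c1cccc(C#N)c1)[CH3:5]`

At C7, the carbonyl carbon, sit O3 and a methyl group; at C4, across the double bond to C9, sit the methyl carbon C5 and a phenyl ring with a cyano group meta to the point of attachment. The step as drawn is `C[C:7](=[O:3])/[CH:9]=[C:4](/c1cccc(C#N)c1)[CH3:5]>>C/[C:7]([OH:3])=[CH:9]/[C:4](c1cccc(C#N)c1)=[CH2:5]`. The step drawn here, read from left to right, is a [1,5] sigmatropic shift of hydrogen from a methyl group, cis to the carbonyl group, to the oxygen of an enone or enal, giving a dienol. The reactant `C[C:7](=[O:3])/[CH:9]=[C:4](\[CH3:5])c1cccc(C#N)c1` is a methyl ketone whose carbonyl carbon C7 is joined to the alkene carbon C9, which bears one hydrogen. Across the double bond between C9 and C4, the ring stands trans to C7 and C5 stands cis to it. The product `[CH2:5]=[C:4](/[CH:9]=[C:7](/C)[OH:3])c1cccc(C#N)c1` is an open-chain dienol with a hydroxyl group on C7 and a terminal methylene group at C5, and across its double bond between C7 and C9, O3 stands cis to C4. The new bond on the product side is H5-O3, and the bond that is gone is H5-C5: H5 passes from C5 to O3. C5-C4 rises to a double bond, C9-C7 rises to a double bond, C4-C9 drops to a single bond and C7-O3 drops to a single bond. Reaction energies are differences between the reactant and the product, each at its lowest located minimum; both levels are run on one set of geometries, from B3LYP-D3(BJ)/def2-SVP; the energies are electronic, in the gas phase. From M06-2X/def2-TZVP to ωB97M-V/def2-TZVP this step's reaction energy goes from 7.4 kcal/mol to 9.2 kcal/mol; the shift is +1.8 kcal/mol. Within the class, over 153 counted steps, the median shift is +1.8 kcal/mol and eight of ten fall between +1.5 kcal/mol and +2.0 kcal/mol; among those counted, this step lies inside that span. For a further step of this class, add 1.8 kcal/mol to its reaction energy at M06-2X/def2-TZVP to estimate the one at ωB97M-V/def2-TZVP; the margin is 0.3 kcal/mol, that span's farthest reach from its median; the margin is on the shift between the two levels alone, not on how accurate either level is. Worked on this step, 7.4 kcal/mol plus 1.8 kcal/mol makes 9.2 kcal/mol: the value at ωB97M-V/def2-TZVP, to the tenth.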